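`[CH2:2]=[CH2:3].[H]/N=C/[N:6]([CH:8]=O)[CH3:9]`

Six atoms make up the ring in which the bonds change at the saddle point: C2, C3, C8, N6, C9 and H9. Trace it on the drawn structures of `[CH2:2]=[CH2:3].[H]/N=C/[N:6]([CH:8]=O)[CH3:9]>>[H]/N=C/[N:6]=[CH2:9].O=[CH:8][CH2:3][CH3:2]`. One reactant is `[CH2:2]=[CH2:3]`, the other is `[H]/N=C/[N:6]([CH:8]=O)[CH3:9]`, in which N6 carries both the formyl carbon C8 and the methyl carbon C9. The formyl group is handed to one end of the alkene: C3-C8 forms and C8-N6 breaks. A hydrogen of the methyl group is handed to the other end: C2-H9 forms and H9-C9 breaks. What remains of the alkene, C3-C2, drops to a single bond, and C9-N6 rises to a double bond. The products are `[H]/N=C/N=C` and `CCC=O`.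

That much can be read off the drawing. What has to be known next is a height, and a height is always a height at some level. Where were the geometries found, and from which zero is the barrier counted? The convention comes before any number: what follows is electronic energy at B3LYP-D3(BJ)/def2-SVP in the gas phase wherever nothing else is named, with each barrier counted from the separated molecules.

On those geometries the step shows a 48.8 kcal/mol barrier in electronic energy above the separated molecules at B3LYP-D3(BJ)/def2-SVP in the gas phase. How does that number stand once other levels are asked about the same saddle point and the same minima? How much of it belongs to the dispersion term? Take the levels by name, starting with the one that only omits that term. There the outcome is a 55.4 kcal/mol barrier in electronic energy above the separated molecules at B3LYP/def2-SVP//B3LYP-D3(BJ)/def2-SVP in the gas phase. The next level in line yields a 55.2 kcal/mol barrier in electronic energy above the separated molecules at M06-2X/def2-TZVP//B3LYP-D3(BJ)/def2-SVP in the gas phase. The last one returns a 57.0 kcal/mol barrier in electronic energy above the separated molecules at ωB97M-V/def2-TZVP//B3LYP-D3(BJ)/def2-SVP in the gas phase.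

And the energy between the two sides? At the geometry's own level the computed value is a 16.9 kcal/mol reaction energy in electronic energy between the separate, relaxed molecules of the two sides at B3LYP-D3(BJ)/def2-SVP in the gas phase. The single points then supply a 16.2 kcal/mol reaction energy in electronic energy between the separate, relaxed molecules of the two sides at B3LYP/def2-SVP//B3LYP-D3(BJ)/def2-SVP in the gas phase, a 16.2 kcal/mol reaction energy in electronic energy between the separate, relaxed molecules of the two sides at M06-2X/def2-TZVP//B3LYP-D3(BJ)/def2-SVP in the gas phase and a 14.4 kcal/mol reaction energy in electronic energy between the separate, relaxed molecules of the two sides at ωB97M-V/def2-TZVP//B3LYP-D3(BJ)/def2-SVP in the gas phase.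

Now the differences in the barrier against the geometry's own level, in the same sequence. For the dispersion term, at B3LYP-D3(BJ)/def2-SVP, in electronic energy, the D3(BJ) dispersion term lowers the barrier, counted from the separated molecules, by 6.5 kcal/mol. Going from B3LYP-D3(BJ)/def2-SVP to M06-2X/def2-TZVP//B3LYP-D3(BJ)/def2-SVP, in electronic energy in the gas phase, raises the barrier, counted from the separated molecules, by 6.3 kcal/mol. Going from B3LYP-D3(BJ)/def2-SVP to ωB97M-V/def2-TZVP//B3LYP-D3(BJ)/def2-SVP, in electronic energy in the gas phase, raises the barrier, counted from the separated molecules, by 8.1 kcal/mol.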